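`[CH2:7]=[N+:2]=[N-:9].c1coc([C:3]#[CH:6])n1`

Question: how high is the barrier of the step below, and how many correct numbers can that saddle point carry?

The bonds change in a ring of five atoms, C7, N2, N9, C6 and C3, in the step as drawn: `[CH2:7]=[N+:2]=[N-:9].c1coc([C:3]#[CH:6])n1>>c1coc([C:3]2=[CH:6][N:9]=[N:2][CH2:7]2)n1`. As drawn, from left to right, this step is a 1,3-dipolar cycloaddition of a diazo compound to an alkyne. C7 is the methylene end of the first partner, double-bonded to N2, which has the formal positive charge, and N9 has the formal negative charge. In the second partner, C3 carries the ring of oxygen and nitrogen, and C6 carries a hydrogen. C7-C3 forms and N9-C6 forms, so two new bonds close the ring. C7-N2 drops to a single bond, and C3-C6 drops to a double bond. How high does the saddle point stand? Does that height change with the kind of energy? From which zero is it counted?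

The setting, unless another is named: electronic energy, ωB97M-V/def2-TZVP//B3LYP-D3(BJ)/def2-SVP, the gas phase, with a barrier measured from the separated molecules. The calculation gives the step a barrier that comes to 11.1 kcal/mol above the separated molecules, in electronic energy at ωB97M-V/def2-TZVP//B3LYP-D3(BJ)/def2-SVP in the gas phase. With the zero-point term, the step has a barrier that comes to 12.6 kcal/mol above the separated molecules, in electronic energy with zero-point energy at ωB97M-V/def2-TZVP//B3LYP-D3(BJ)/def2-SVP in the gas phase. Enthalpy brings a barrier that comes to 11.9 kcal/mol above the separated molecules, in enthalpy at ωB97M-V/def2-TZVP//B3LYP-D3(BJ)/def2-SVP in the gas phase. Free energy brings a barrier that comes to 23.8 kcal/mol above the separated molecules, in free energy (harmonic, 1 atm) at ωB97M-V/def2-TZVP//B3LYP-D3(BJ)/def2-SVP in the gas phase. With the low modes treated after Grimme, the step has a barrier that comes to 24.2 kcal/mol above the separated molecules, in free energy (low modes after Grimme, 1 atm) at ωB97M-V/def2-TZVP//B3LYP-D3(BJ)/def2-SVP in the gas phase.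

The standard state of a free energy is the fixed concentration at which each dissolved species is taken to stand. The harmonic treatment at that standard state brings a barrier that comes to 22.0 kcal/mol above the separated molecules, in free energy (harmonic, 1 M) at ωB97M-V/def2-TZVP//B3LYP-D3(BJ)/def2-SVP in the gas phase. The low-mode treatment at that standard state brings a barrier that comes to 22.3 kcal/mol above the separated molecules, in free energy (low modes after Grimme, 1 M) at ωB97M-V/def2-TZVP//B3LYP-D3(BJ)/def2-SVP in the gas phase.

From where else can the count start? The minimum at the reactant end of the path is the complex of the two partners, and it serves as a second zero. From that minimum, the step has a barrier that comes to 15.0 kcal/mol above the complex of the two partners, in electronic energy at ωB97M-V/def2-TZVP//B3LYP-D3(BJ)/def2-SVP in the gas phase. The same zero gives a barrier that comes to 17.2 kcal/mol above the complex of the two partners, in free energy (low modes after Grimme, 1 atm) at ωB97M-V/def2-TZVP//B3LYP-D3(BJ)/def2-SVP in the gas phase. How far apart do the two zeros lie? Counted from the complex of the two partners the barrier in electronic energy at B3LYP-D3(BJ)/def2-SVP in the gas phase is 6.2 kcal/mol higher than counted from the separated molecules. One caution: in a basis of this size each partner borrows the other's basis functions once the two are close, which lowers the complex and the transition state by a few kcal/mol against the separated molecules (basis-set superposition).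

Where does the step lead? The step has a reaction energy that comes to -57.8 kcal/mol between the minima at the two ends of the path, in electronic energy at ωB97M-V/def2-TZVP//B3LYP-D3(BJ)/def2-SVP in the gas phase. The path shows a reaction energy that comes to -54.0 kcal/mol between the minima at the two ends of the path, in electronic energy at B3LYP-D3(BJ)/def2-SVP in the gas phase.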